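What sits on the reacting atoms of `C1CCC([C:5]([O:1][CH2:2][CH:7]=[CH2:8])=[CH2:9])C1`? O1 links C5 to the allyl carbon C2. C5 carries a cyclopentyl ring and a double bond to the methylene end C9. The allyl part, C2 to C7 to C8, bears only hydrogens.

Which bonds must change to reach `C1CCC([C:5](=[O:1])[CH2:9][CH2:8][CH:7]=[CH2:2])C1`? C9-C8 forms and O1-C2 breaks. C5-O1 rises to a double bond, and so does C2-C7. C9-C5 drops to a single bond, and so does C7-C8. At the transition state the reacting atoms form a ring of six atoms, a chair.

How high should the climb be? The forecaster reasoned that the cyclopentyl group pushes or pulls no electrons of note and that the allyl part is plain. It expected a barrier close to that of the unsubstituted parent ether. The alkyl group on C5 might stabilise the growing carbonyl character, so the forecaster thought the value should lie slightly under the parent's. For the reaction energy the forecaster argued that a ketone carbonyl is stronger than the enol ether arrangement, so energy should be released.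

A convention comes before any energy: barriers are counted from the reactant at its lowest located minimum; unless something else is named they are given in electronic energy, in the gas phase, at ωB97M-V/def2-TZVP//B3LYP-D3(BJ)/def2-SVP. The saddle point stands as a 32.6 kcal/mol barrier in electronic energy above the reactant at its lowest located minimum at ωB97M-V/def2-TZVP//B3LYP-D3(BJ)/def2-SVP in the gas phase. The blind forecast of 30.0 kcal/mol for the barrier in electronic energy above the reactant at its lowest located minimum at ωB97M-V/def2-TZVP//B3LYP-D3(BJ)/def2-SVP in the gas phase was 2.6 kcal/mol too low. On the energy of the whole step: the blind forecast of -18.0 kcal/mol for the reaction energy in electronic energy between the separate, relaxed molecules of the two sides at ωB97M-V/def2-TZVP//B3LYP-D3(BJ)/def2-SVP in the gas phase was 3.3 kcal/mol too high.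

What does another kind of energy make of the same saddle point? With the vibrational ground level counted in, the calculation has a 31.5 kcal/mol barrier in electronic energy with zero-point energy above the reactant at its lowest located minimum at ωB97M-V/def2-TZVP//B3LYP-D3(BJ)/def2-SVP in the gas phase. The enthalpy of activation is the difference in heat content between saddle point and reactant, thermal terms included. For this step it is a 31.1 kcal/mol barrier in enthalpy above the reactant at its lowest located minimum at ωB97M-V/def2-TZVP//B3LYP-D3(BJ)/def2-SVP in the gas phase. Next comes a 32.5 kcal/mol barrier in free energy (harmonic, 1 atm) above the reactant at its lowest located minimum at ωB97M-V/def2-TZVP//B3LYP-D3(BJ)/def2-SVP in the gas phase. Treating the low modes differently leaves a 32.3 kcal/mol barrier in free energy (low modes after Grimme, 1 atm) above the reactant at its lowest located minimum at ωB97M-V/def2-TZVP//B3LYP-D3(BJ)/def2-SVP in the gas phase. The other standard state yields a 32.5 kcal/mol barrier in free energy (harmonic, 1 M) above the reactant at its lowest located minimum at ωB97M-V/def2-TZVP//B3LYP-D3(BJ)/def2-SVP in the gas phase.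

What do other levels give on the same geometries? Side by side, the barrier in electronic energy above the reactant at its lowest located minimum in the gas phase, always with the saddle point and the minima on both sides as optimised at B3LYP-D3(BJ)/def2-SVP, comes to 27.5 kcal/mol at B3LYP-D3(BJ)/def2-SVP, 32.1 kcal/mol at M06-2X/6-311+G(d,p), 32.3 kcal/mol at M06-2X/6-31G(d), 30.0 kcal/mol at PBE0-D3(BJ)/def2-SVP and 32.6 kcal/mol at ωB97M-V/def2-TZVP.

What does a surrounding medium do? For acetonitrile, going from the gas phase to the SMD (solvation model based on density) continuum model of acetonitrile at B3LYP-D3(BJ)/def2-SVP, in electronic energy, moves the barrier, counted from the reactant at its lowest located minimum, by 1.0 kcal/mol, which counts as about the same. For toluene, going from the gas phase to the SMD (solvation model based on density) continuum model of toluene at B3LYP-D3(BJ)/def2-SVP, in electronic energy, moves the barrier, counted from the reactant at its lowest located minimum, by 0.6 kcal/mol, which counts as about the same.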